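How high are the barriers of the four paths by which the diene `CC[C:4]([CH:5]=[CH2:6])=[CH2:8]` adds across the imine `CC/[CH:3]=[N:1]/C`, and how do their transition states differ?

In the diene, C4 carries an ethyl group and is bonded to the terminal methylene carbon C8 and to C5, and C5 is bonded to the other terminal methylene carbon, C6. In the imine, C3 carries an ethyl group and N1 carries a methyl group.

The fork lies in which diene end meets which imine atom. The para paths run as `CC[C:4]([CH:5]=[CH2:6])=[CH2:8].CC/[CH:3]=[N:1]/C>>CC[C:4]1=[CH:5][CH2:6][C@H:3](CC)[N:1](C)[CH2:8]1`, where C6-C3 and C8-N1 form. The meta paths run as `CC[C:4]([CH:5]=[CH2:6])=[CH2:8].CC/[CH:3]=[N:1]/C>>CC[C:4]1=[CH:5][CH2:6][N:1](C)[C@@H:3](CC)[CH2:8]1`, where C8-C3 and C6-N1 form. In both, C4-C5 rises to a double bond, C4-C8, C5-C6 and C3-N1 drop to single bonds, and a six-membered ring closes. Each regiochemistry comes as an endo and an exo path, which gives the endo meta, exo meta, endo para and exo para paths.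

One would expect the meta paths to have barriers below those of the para paths. The forecaster reasoned that C8 would be the more nucleophilic diene terminus and C3 the electrophilic atom of the imine. A first contact of C8 with C3 should leave positive character on C4, where the ethyl group should stabilise it. The para paths would instead pair that terminus with the less electrophilic nitrogen. Within each regiochemistry the forecaster expected that exo would lie below endo. The forecaster reasoned that the smaller methyl group toward the diene would cost less than the larger ethyl group toward it. The forecaster judged that the regiochemical gap would be the larger effect.

What follows is electronic energy at ωB97M-V/def2-TZVP on geometries from B3LYP-D3(BJ)/def2-SVP in the gas phase, with each barrier counted from the separated molecules, wherever nothing else is named. The blind forecast that the barriers would rise in the order the exo meta path, the endo meta path, the exo para path and the endo para path does not hold: in rising order of the barrier in electronic energy above the separated molecules at ωB97M-V/def2-TZVP//B3LYP-D3(BJ)/def2-SVP in the gas phase: the exo meta path, 24.8 kcal/mol, and the exo para path, 25.6 kcal/mol, about the same; the endo meta path, 26.8 kcal/mol; the endo para path, 28.4 kcal/mol.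

For the two exo paths, the barrier in electronic energy above the separated molecules at ωB97M-V/def2-TZVP//B3LYP-D3(BJ)/def2-SVP in the gas phase of the exo para path and that of the exo meta path lie 0.8 kcal/mol apart, which counts as about the same. The exo meta path and the exo para path lie too close to name a winner. Within the meta pair, the barrier in electronic energy above the separated molecules at ωB97M-V/def2-TZVP//B3LYP-D3(BJ)/def2-SVP in the gas phase of the exo meta path lies 2.0 kcal/mol below that of the endo meta path. Across all four paths the calculation comes to a range of 3.6 kcal/mol between the lowest and the highest value of the barrier in electronic energy above the separated molecules at ωB97M-V/def2-TZVP//B3LYP-D3(BJ)/def2-SVP in the gas phase in the series. Between reactants and products, in rising order of the reaction energy in electronic energy between the separate, relaxed molecules of the two sides at ωB97M-V/def2-TZVP//B3LYP-D3(BJ)/def2-SVP in the gas phase: the endo meta path, -32.6 kcal/mol, and the exo meta path, -32.6 kcal/mol, and the endo para path, -32.5 kcal/mol, and the exo para path, -32.5 kcal/mol, about the same.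

Now the transition states, and how far the new bonds have come in each. Bond orders are Wiberg bond orders in the IAO basis, at B3LYP-D3(BJ)/def2-SVP. For the endo meta transition state, C8-C3 stands at 38% of its change in bond order at the transition state of the endo meta path, and C6-N1 stands at 42% of its change in bond order. C6-N1 and C8-C3 are about equally far along at the transition state of the endo meta path. For the exo meta transition state, C8-C3 stands at 32% of its change in bond order at the transition state of the exo meta path, and C6-N1 stands at 46% of its change in bond order. For the endo para transition state, C6-C3 stands at 38% of its change in bond order at the transition state of the endo para path, and C8-N1 stands at 41% of its change in bond order. C8-N1 and C6-C3 are about equally far along at the transition state of the endo para path. For the exo para transition state, C6-C3 stands at 33% of its change in bond order at the transition state of the exo para path, and C8-N1 stands at 46% of its change in bond order.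

Setting the two forming bonds of each path against each other, in rising order of the synchronicity at the transition state: the exo meta path, 0.82, and the exo para path, 0.84, about the same; the endo meta path, 0.95, and the endo para path, 0.96, about the same. As for the place on the path, the transition state of the endo meta path is central, and the transition state of the exo meta path is early. On the para side, the transition state of the endo para path is early, and the transition state of the exo para path is early.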